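What sits on the reacting atoms, before any energy comes into it? The drawing settles that much: `[CH2:4]=[NH+:7][CH2-:1].COc1cccc([C:3]#[C:6]C)c1>>COc1cccc([C:3]2=[C:6](C)[CH2:4][NH:7][CH2:1]2)c1`. C1 and C4 are methylene ends, both joined to N7, which carries one hydrogen and the formal positive charge, while the formal negative charge is drawn on C1. C3 and C6 are the two carbons of the triple bond. C3 carries an aryl ring with a methoxy group meta to the attachment point, and C6 carries a methyl group.

The step drawn here, read from left to right, is a 1,3-dipolar cycloaddition of an azomethine ylide to an alkyne.

Partner A is `[CH2:4]=[NH+:7][CH2-:1]`, which bears C1, C4 and N7, and partner B is `C[C:6]#[C:3]c1cccc(OC)c1`, which bears C3 and C6.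

Which bonds have to change? Two new bonds form, C4-C6 and C1-C3. C4-N7 drops to a single bond, and C6-C3 drops to a double bond. The product, `COc1cccc(C2=C(C)CNC2)c1`, holds a five-membered ring.

What might one expect from these structures alone? The forecaster reasoned that an ylide with no stabilising groups would be a very reactive dipole. Its barrier above the complex of the two partners should then be low. The forecaster expected C4-C6 to be further along than C1-C3 at the transition state. It reasoned that attack at C6 would place negative character on C3, where the aryl ring could spread it. Approach at C3 was thought to be harder with the aryl ring there. It guessed a distance for each forming bond.

Each of those claims needs its own test, and geometry comes first. What does the saddle point look like? The optimised structure has a single imaginary frequency of 277i cm-1, and in it the calculation finds C4-C6 at 2.41 Å and C1-C3 at 2.58 Å at the transition state.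

The forecast of 2.30 Å for C4-C6 was 0.11 Å too short, which counts as a hit.

The forecast of 2.45 Å for C1-C3 was 0.13 Å too short, which counts as a hit.

A distance alone leaves open how much bonding is present. The charges are IAO charges and the bond orders are of Wiberg's kind, in the IAO basis, at B3LYP-D3(BJ)/def2-SVP. The saddle point has C4-C6 with a bond order of 0.23 at the transition state and C1-C3 with a bond order of 0.17. Of the bonds already in place, it has C4-N7 with a bond order of 1.32 and C6-C3 with a bond order of 2.52.

Where on the path does that put us? The two forming bonds have made 20% of their change in bond order on average, and this is an early transition state.

Is there an intermediate to look for? The path has a single stage.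

As for the relative progress of the two forming bonds, the blind forecast that C4-C6 would be further along than C1-C3 at the transition state has the numbers leaning in its favour: they put C4-C6 ahead, though not by enough on every measure for a firm call.

Which way does charge move on the way up? Partner A has given up 0.16 e of charge at the transition state, and partner B has taken up 0.16 e of charge at the transition state.

Energies are the remaining test, and their terms need fixing. Unless something else is named, barriers are counted from the complex of the two partners and given in free energy (harmonic, 1 M), in the gas phase, at ωB97X-D/def2-TZVP//B3LYP-D3(BJ)/def2-SVP.

What does it cost to bend each partner into shape? The electronic distortion energy of partner A at B3LYP-D3(BJ)/def2-SVP in the gas phase, 4.8 kcal/mol, is smaller than that of partner B, 7.4 kcal/mol. Once bent, the pair has an electronic interaction energy of -11.3 kcal/mol between the two distorted partners at the transition state at B3LYP-D3(BJ)/def2-SVP in the gas phase.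

How high is the barrier, then? The calculation gives a 14.7 kcal/mol barrier at ωB97X-D/def2-TZVP//B3LYP-D3(BJ)/def2-SVP in the gas phase, in free energy (harmonic, 1 M), above the complex of the two partners.

The blind forecast of 10.0 kcal/mol for the barrier in free energy (harmonic, 1 M) above the complex of the two partners at ωB97X-D/def2-TZVP//B3LYP-D3(BJ)/def2-SVP in the gas phase was 4.7 kcal/mol too low.

Where does the step end? It closes the ring with a reaction energy of -68.4 kcal/mol at ωB97X-D/def2-TZVP//B3LYP-D3(BJ)/def2-SVP in the gas phase, in free energy (harmonic, 1 M), between the minima at the two ends of the path.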